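`C[C@]1(O)[C@@H]2C[N:4]2[CH2:1]1>>C[C@]1(O)[C@@H]2C[NH+:4]2[CH-:1]1` is the first reaction, and `O[C:9](O)=[O:10].C=[CH:2][CH3:7]>>C=[C:2]=[CH2:7].O[CH:9](O)[OH:10]` is the second reaction. Between the hydrogen shift from carbon to nitrogen inside the two-ring amine and the double hydrogen transfer from propene to carbonic acid, how do the two barriers stand to each other in electronic energy, and how in free energy?

The first reaction starts from one small neutral molecule with two rings. A three-membered ring and a four-membered ring share one bond, which runs from the nitrogen N4 to an unlabelled ring carbon bearing a single hydrogen. A methylene group closes the three-membered ring. The four-membered ring runs on from the shared carbon through a carbon that bears a methyl group and a hydroxyl group, then through C1, and back to N4. N4 is bound to three carbons and carries no hydrogen. C1 is a methylene carbon joined to N4, and H1 is one of its two hydrogens.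

In the amine, one hydrogen changes place. C1-H1 breaks and N4-H1 forms, and no other bond forms or breaks. H1 travels between two atoms that are neighbours in the drawing. Both rings are still there at the end, with the same atoms in them, and the methyl group and the hydroxyl group stand where they stood. What is new is a pair of formal charges: N4 carries a plus and four bonds, and C1 carries a minus and keeps one hydrogen. The molecule as a whole is neutral on both sides of the arrow, and one molecule comes out of the one that went in.

The second reaction starts from two separate molecules. Carbonic acid has a central carbon, C9, with two hydroxyl groups and a double bond to O10. Propene has a terminal methylene group doubly bound to C2, which carries H2, and a methyl carbon, C7, with H7 among its three hydrogens.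

Here two hydrogens change molecule, each going to a different atom of carbonic acid. C2-H2 breaks and H2-C9 forms. C7-H7 breaks and H7-O10 forms. C9-O10 drops to a single bond, and C7-C2 rises to a double bond. At the saddle point the reacting atoms form a ring of six atoms: C2, H2, C9, O10, H7 and C7.

Two molecules come out again. Propene has become allene, with C2 in the middle, double-bonded to both its neighbours and bare of hydrogen, and with C7 as a methylene end that keeps two hydrogens. Carbonic acid has become methanetriol: C9 now bears the former H2 and three hydroxyl groups, and O10 with H7 is the new one among them. No atom carries a formal charge on either side of the arrow.

Read off the drawings, the two reactions share one feature: the heavy atoms keep their neighbours, and hydrogen is what changes place. The first reaction shifts one hydrogen within a molecule, and the second reaction shifts two hydrogens from one molecule to another. In the first reaction a nitrogen receives the hydrogen; in the second reaction a carbon and an oxygen receive one each. The first reaction ends with a pair of formal charges and the second reaction with none. The first reaction has two rings in its molecule from start to end, while the molecules of the second reaction have no ring on either side of the arrow. Counted at the start of each drawing, two molecules go into the second reaction, one into the first reaction; in both a hydrogen is among the atoms whose bonds form or break.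

The first reaction's barriers are counted from the minimum at the reactant end of the path, the second's from the separated molecules; all stand at ωB97M-V/def2-TZVP on geometries from B3LYP-D3(BJ)/def2-SVP in the gas phase. Zero-point and thermal terms come from a frequency calculation at B3LYP-D3(BJ)/def2-SVP, at 298.15 K.

The barrier of the first reaction, kind by kind, in kcal/mol: 83.7 (electronic energy), 79.5 (with zero-point energy), 79.6 (enthalpy), 79.4 (free energy, harmonic, 1 atm), 79.4 (free energy, low modes after Grimme, 1 M).

From electronic energy to free energy, the second reaction's barrier in kcal/mol reads 83.3 (electronic energy), 78.5 (zero-point energy added), 78.3 (enthalpy), 89.5 (free energy, harmonic, 1 atm), 88.0 (free energy, low modes after Grimme, 1 M).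

Moving the standard state from 1 atm to 1 M lowers the free-energy barrier by 1.9 kcal/mol at 298.15 K (RT ln 24.46) where two molecules become one saddle point, as in the second reaction, and leaves it as it is where one species goes in, as in the first reaction. The low modes' treatment after Grimme moves the first reaction's barrier by 0.0 and the second's by +0.4 kcal/mol in the last step, apart from the standard state.

In the calculation, for the hydrogen shift inside the two-ring amine and the double hydrogen transfer between propene and carbonic acid, in electronic energy the two barriers lie within 1.0 kcal/mol of each other; in free energy (low modes after Grimme, 1 M) the second reaction's is the higher by 8.6 kcal/mol.

The first reaction moves one hydrogen between neighbouring atoms of one molecule, and the second reaction moves two hydrogens between two molecules. Zero-point energy gives +0.6, the step to enthalpy +0.3, the step to free energy -11.4 and the last step +1.5 kcal/mol to the first reaction's barrier less the second's: in sum -9.0 kcal/mol, from +0.4 kcal/mol in electronic energy to -8.6 kcal/mol in free energy (low modes after Grimme, 1 M); a plus raises the first reaction's barrier against the second's. Of the four steps the step to free energy moves the gap most; the step to free energy and the last step pull against each other.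

Across the two drawings, from the lone amine to the pair of carbonic acid and propene, going from enthalpy to free energy (harmonic, 1 atm) moves the second reaction's barrier by +11.2 and the first reaction's by -0.2 kcal/mol: the second reaction's step is the higher by 11.4 kcal/mol.

The two-ring amine is one molecule at the start and still one structure at its saddle point, with C1, N4 and H1 inside it. The first reaction's step from enthalpy to free energy (harmonic, 1 atm), -0.2 kcal/mol, by its parts: 0.0 from translation, 0.0 from rotation, -0.2 kcal/mol from vibrations.

Carbonic acid and propene start apart and are one structure at their saddle point, joined through the ring of six atoms in which H2-C9 and H7-O10 form. The second reaction's step from enthalpy to free energy (harmonic, 1 atm), +11.2 kcal/mol, by its parts: +10.6 from translation, +4.8 from rotation, -4.2 kcal/mol from vibrations.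

Placed next to each other, of the two steps from enthalpy to free energy, the motion of whole molecules (translation and rotation) gives +15.4 in the second reaction and 0.0 kcal/mol in the first reaction: in the second reaction the vibrations give back a part of what the lost motion costs.

With carbonic acid and propene on one side and the lone amine on the other, the step from enthalpy to free energy is the higher for the reaction from two molecules, as in 100 of 100 pairs of this kind.

At the saddle point the two partners are one structure: what were free motions of two whole molecules are vibrations of one; that costs entropy, and so free energy at 298.15 K.

Taking each of the two drawn reactions on its own, the step that moves the barrier most is the step from electronic energy to electronic energy with zero-point energy in the first reaction (-4.2 kcal/mol) and the step from enthalpy to free energy (harmonic, 1 atm) in the second (+11.2 kcal/mol).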